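`CC[C:9]([CH:5]=[CH2:1])=[CH2:4].O=C[C:3](Cl)=[CH2:6]>>CC[C:9]1=[CH:5][CH2:1][C@@:3](Cl)(C=O)[CH2:6][CH2:4]1`

`CC(=O)O[C:9]([CH:5]=[CH2:1])=[CH2:4].O=C[C:3](Cl)=[CH2:6]>>CC(=O)O[C:9]1=[CH:5][CH2:1][C@@:3](Cl)(C=O)[CH2:6][CH2:4]1`

The two reactions drawn here belong to one class: read from left to right, each is a Diels-Alder reaction.

The single change between the two structures lies on C9: the ethyl member carries an ethyl group there, and the acetoxy member carries an acetoxy group, attached to C9 through its ether-type oxygen. The rest of the two drawings is identical. Each diene is a butadiene whose four-carbon chain runs through C1, C5, C9 and C4, with methylene ends at C1 and C4. The dienophile in both reactions is an aldehyde: C3 carries a chlorine atom and a formyl group and is double-bonded to the methylene carbon C6. In both reactions two bonds form, C1-C3 and C4-C6, and no single bond of the reactants breaks. Each of C1-C5, C9-C4 and C3-C6 drops to a single bond, and C5-C9 rises to a double bond. The changed group therefore sits on an atom that takes part in neither new bond, directly next to C4, which does. Each product is a cyclohexene, a six-membered carbon ring with its double bond between C5 and C9. In that ring C3 bears both the chlorine atom and the formyl group, and C9 keeps the ethyl or acetoxy group.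

The two barriers have one kind of zero: the separated molecules; the kind of energy and the medium stay the same throughout: electronic energy, in the gas phase; the geometries come from B3LYP-D3(BJ)/def2-SVP for both levels; gaps of 1.0 kcal/mol or less are left uncalled.

For the ethyl member the barrier at M06-2X/def2-TZVP is 14.6 kcal/mol, for the acetoxy member it is 13.4 kcal/mol; the gap is 1.2 kcal/mol, and the lower barrier is the acetoxy member's.

At ωB97M-V/def2-TZVP, the ethyl member has a barrier of 15.6 kcal/mol and the acetoxy member one of 14.8 kcal/mol: 0.8 kcal/mol apart, and so too close to call.

Set against M06-2X/def2-TZVP, ωB97M-V/def2-TZVP moves the ethyl member's barrier by +1.0 kcal/mol and the acetoxy member's by +1.4 kcal/mol; the gap, the acetoxy member's barrier less the ethyl member's, goes from -1.2 kcal/mol to -0.8 kcal/mol: a move of 0.4 kcal/mol.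

Taking the counted pairs of the class together, 3,577 pairs of 3,821 reactions, a barrier's move has a median size of 0.8 kcal/mol, a gap's move one of 0.2 kcal/mol, and eight of ten gaps move by no more than 0.3 kcal/mol; counted over the 1,957 pairs whose gap is called at M06-2X/def2-TZVP: the same order at ωB97M-V/def2-TZVP in 1,832, the other order in none, too close to call in 125; this pair is one of those counted.

If a further pair of this class is in question, the estimate of the gap at ωB97M-V/def2-TZVP is the gap at M06-2X/def2-TZVP, to within 0.3 kcal/mol in eight cases of ten; against a gap's 0.2 kcal/mol, a barrier's own median move is 0.8 kcal/mol: twice as much or more; what is counted is how the change of level carries through a pair, not the error of either level.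

Worked on this pair: a move of 0.4 kcal/mol, beyond the 0.3 kcal/mol that eight of ten keep; and the order that is called at M06-2X/def2-TZVP cannot be called at ωB97M-V/def2-TZVP.

How often such an estimate holds was counted on some computed cases of the class; for further cases it may hold less often.

The members are compared by their exo transition states, and the endo ones are left out.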